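Read as drawn, `FC(F)[C:9](COC/[CH:6]=[CH:7]/[CH:2]=[CH2:5])=[CH2:8]>>FC(F)[C@@:9]12COC[C@H:6]1[CH:7]=[CH:2][CH2:5][CH2:8]2` places a difluoromethyl group directly on C9, an inner alkene carbon whose partner, C8, is a bare methylene end. C9 also carries a methylene of the tether, and that chain runs through one oxygen and a second methylene to C6. C6 is one terminus of a chain of four carbons, C6, C7, C2 and C5, with two double bonds. The other terminus, C5, is a methylene end that bears no substituent.

The step drawn here, read from left to right, is an intramolecular Diels-Alder reaction.

C5-C8 forms and C6-C9 forms, giving two new bonds. C8-C9 drops to a single bond, and C5-C2 drops to a single bond. C7-C6 drops to a single bond as well, while C2-C7 rises to a double bond. The product as drawn has a six-membered carbocycle fused to a five-membered ring that holds the oxygen, and the difluoromethyl group stands on a fusion carbon.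

The saddle point and the minima on both sides were optimised at B3LYP-D3(BJ)/def2-SVP, and every other level discussed here is a single point on those geometries. At the saddle point the ring fusion is trans. Three questions are open. How high is the barrier at the level of the optimisation? What number does each single-point level assign to this saddle point, and what reaction energy does each assign to the step? How far does each of those barriers lie from the one the optimisation provides?

Here the level is B3LYP-D3(BJ)/def2-SVP in the gas phase, energies are told in electronic energy and a barrier is measured from the reactant at its lowest located minimum, save where something else is named.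

The optimisation itself leads to a barrier of 21.8 kcal/mol above the reactant at its lowest located minimum, in electronic energy at B3LYP-D3(BJ)/def2-SVP in the gas phase. Among the single points, the first yields a barrier of 28.7 kcal/mol above the reactant at its lowest located minimum, in electronic energy at B3LYP/6-31G(d)//B3LYP-D3(BJ)/def2-SVP in the gas phase. The second brings a barrier of 24.2 kcal/mol above the reactant at its lowest located minimum, in electronic energy at M06-2X/6-311+G(d,p)//B3LYP-D3(BJ)/def2-SVP in the gas phase. A third single point returns a barrier of 25.6 kcal/mol above the reactant at its lowest located minimum, in electronic energy at M06-2X/def2-TZVP//B3LYP-D3(BJ)/def2-SVP in the gas phase. The fourth assigns this saddle point a barrier of 26.5 kcal/mol above the reactant at its lowest located minimum, in electronic energy at ωB97X-D/6-311+G(d,p)//B3LYP-D3(BJ)/def2-SVP in the gas phase. The fifth completes the series with a barrier of 27.7 kcal/mol above the reactant at its lowest located minimum, in electronic energy at ωB97X-D/def2-TZVP//B3LYP-D3(BJ)/def2-SVP in the gas phase.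

Now the reaction energies, taken in the same order. The optimised minima carry a reaction energy that comes to -30.6 kcal/mol between the reactant and the product, each at its lowest located minimum, in electronic energy at B3LYP-D3(BJ)/def2-SVP in the gas phase. The first single point yields a reaction energy that comes to -24.8 kcal/mol between the reactant and the product, each at its lowest located minimum, in electronic energy at B3LYP/6-31G(d)//B3LYP-D3(BJ)/def2-SVP in the gas phase. The second brings a reaction energy that comes to -33.0 kcal/mol between the reactant and the product, each at its lowest located minimum, in electronic energy at M06-2X/6-311+G(d,p)//B3LYP-D3(BJ)/def2-SVP in the gas phase. The third returns a reaction energy that comes to -30.9 kcal/mol between the reactant and the product, each at its lowest located minimum, in electronic energy at M06-2X/def2-TZVP//B3LYP-D3(BJ)/def2-SVP in the gas phase. The fourth assigns the step a reaction energy that comes to -33.9 kcal/mol between the reactant and the product, each at its lowest located minimum, in electronic energy at ωB97X-D/6-311+G(d,p)//B3LYP-D3(BJ)/def2-SVP in the gas phase. The fifth closes the series with a reaction energy that comes to -32.4 kcal/mol between the reactant and the product, each at its lowest located minimum, in electronic energy at ωB97X-D/def2-TZVP//B3LYP-D3(BJ)/def2-SVP in the gas phase.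

That leaves the last question, the distance of each barrier from the one at the level of the optimisation, again in the same order. To begin with, from B3LYP-D3(BJ)/def2-SVP to B3LYP/6-31G(d)//B3LYP-D3(BJ)/def2-SVP the barrier, counted from the reactant at its lowest located minimum, rises by 6.9 kcal/mol; both barriers are in electronic energy in the gas phase. Next, from B3LYP-D3(BJ)/def2-SVP to M06-2X/6-311+G(d,p)//B3LYP-D3(BJ)/def2-SVP the barrier, counted from the reactant at its lowest located minimum, rises by 2.4 kcal/mol; both barriers are in electronic energy in the gas phase. For the third single point, from B3LYP-D3(BJ)/def2-SVP to M06-2X/def2-TZVP//B3LYP-D3(BJ)/def2-SVP the barrier, counted from the reactant at its lowest located minimum, rises by 3.8 kcal/mol; both barriers are in electronic energy in the gas phase. For the fourth, from B3LYP-D3(BJ)/def2-SVP to ωB97X-D/6-311+G(d,p)//B3LYP-D3(BJ)/def2-SVP the barrier, counted from the reactant at its lowest located minimum, rises by 4.7 kcal/mol; both barriers are in electronic energy in the gas phase. Finally, from B3LYP-D3(BJ)/def2-SVP to ωB97X-D/def2-TZVP//B3LYP-D3(BJ)/def2-SVP the barrier, counted from the reactant at its lowest located minimum, rises by 5.9 kcal/mol; both barriers are in electronic energy in the gas phase.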